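Two new bonds have to be made, and `C[N+:6](=[CH2:3])[N-:9]C(=O)C(F)(F)F.Clc1cccc([C:2]#[CH:8])c1>>C[N:6]1[CH2:3][CH:8]=[C:2](c2cccc(Cl)c2)[N:9]1C(=O)C(F)(F)F` labels the atoms: C3-C8 and N9-C2. Nothing is broken outright in that drawing. C3-N6 drops to a single bond, and the triple bond C8-C2 ends up as a double bond.

Look at the two partners on their own. `C[N+:6](=[CH2:3])[N-:9]C(=O)C(F)(F)F` has a methyl group and a methylene end, C3, on the positively charged N6. Its neighbour N9 carries the formal negative charge and the trifluoroacetyl group. `Clc1cccc([C:2]#[CH:8])c1` is a terminal alkyne: C8 carries the hydrogen and C2 carries the chlorophenyl ring. So the reacting ends of the one molecule are C3 and N9, and those of the other are C2 and C8.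

To anyone who has to make and purify these rings, this is a plain question of orientation: which end of the alkyne goes where? There are two ways round. On the substituted carbon at nitrogen path, C2, the carbon with the aryl ring, bonds to N9 and C8 bonds to C3, giving `C[N:6]1[CH2:3][CH:8]=[C:2](c2cccc(Cl)c2)[N:9]1C(=O)C(F)(F)F`. On the substituted carbon at carbon path the pairs swap: C2 bonds to C3 and C8 bonds to N9, giving `C[N:6]1[CH2:3][C:2](c2cccc(Cl)c2)=[CH:8][N:9]1C(=O)C(F)(F)F`. The new bonds on that path are C3-C2 and N9-C8. Both products are five-membered rings with two adjacent nitrogens. The aryl-bearing ring carbon is bonded to a nitrogen in one product and to two ring carbons in the other.

That leaves three things open. How far have the two new bonds come at each transition state? What barrier does each path have from the separated molecules? And what do the charges show when the two transition states stand side by side?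

Bond orders are Wiberg bond orders in the IAO basis and charges are IAO charges, at B3LYP-D3(BJ)/def2-SVP.

Begin with the substituted carbon at nitrogen path. The calculation finds lengths of 2.08 Å for C3-C8 and 2.68 Å for N9-C2 at the transition state of the substituted carbon at nitrogen path. Swap the ends of the alkyne, and the optimised structure has lengths of 2.26 Å for C3-C2 and 2.19 Å for N9-C8 at the transition state of the substituted carbon at carbon path. Where do these structures stand along their paths? The transition state is early in both paths.

Now the heights. The level is ωB97M-V/def2-TZVP//B3LYP-D3(BJ)/def2-SVP in the gas phase, the energies are given in electronic energy and a barrier is counted from the separated molecules, unless something else is named. Both paths start from the same two molecules, and that gives one zero for the comparison. Side by side, the barrier in electronic energy above the separated molecules at ωB97M-V/def2-TZVP//B3LYP-D3(BJ)/def2-SVP in the gas phase on the substituted carbon at nitrogen path, 12.2 kcal/mol, and that on the substituted carbon at carbon path, 12.7 kcal/mol, are about the same. Put as a gap, the barrier in electronic energy above the separated molecules at ωB97M-V/def2-TZVP//B3LYP-D3(BJ)/def2-SVP in the gas phase of the substituted carbon at carbon path and that of the substituted carbon at nitrogen path lie 0.5 kcal/mol apart, which counts as about the same. On the two ring products, the substituted carbon at nitrogen path and the substituted carbon at carbon path lie too close to name a winner. And the products themselves? The reaction energy in electronic energy between the separate, relaxed molecules of the two sides at ωB97M-V/def2-TZVP//B3LYP-D3(BJ)/def2-SVP in the gas phase on the substituted carbon at nitrogen path, -58.6 kcal/mol, and that on the substituted carbon at carbon path, -58.8 kcal/mol, are about the same.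

The bond lengths are worth a second look. Which of the two new bonds has come further on each path? At the transition state of the substituted carbon at nitrogen path, N9-C2 is less advanced than C3-C8. By contrast, C3-C2 and N9-C8 are about equally far along at the transition state of the substituted carbon at carbon path.

Next come the charges, atom by atom. N9 carries the formal negative charge in the drawn molecule. For that nitrogen, the charge on N9 at the transition state of the substituted carbon at carbon path, -0.28 e, is more positive than that at the transition state of the substituted carbon at nitrogen path, -0.35 e. The methylene end comes next, and for C3, the charge on C3 at the transition state of the substituted carbon at nitrogen path, -0.12 e, and that at the transition state of the substituted carbon at carbon path, -0.13 e, are about the same. What about the two alkyne carbons? Taking the hydrogen-bearing carbon and then the aryl-bearing one, the calculation has -0.24 e on C8 at the transition state of the substituted carbon at nitrogen path and 0.04 e on C2. With the alkyne turned round, the same two carbons carry -0.14 e on C8 at the transition state of the substituted carbon at carbon path and -0.09 e on C2.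

Finally, set the pair of barriers above beside the pair from the method that built the geometries. The barrier in electronic energy above the separated molecules at B3LYP-D3(BJ)/def2-SVP in the gas phase on the substituted carbon at nitrogen path, 4.6 kcal/mol, is lower than that on the substituted carbon at carbon path, 7.2 kcal/mol.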